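In `C/[CH:7]=[CH:8]/[CH:1]=[CH2:6].C1CC1[CH:5]=[O:4]>>C[C@H:7]1[CH:8]=[CH:1][CH2:6][C@H:5](C2CC2)[O:4]1`, two bonds have to be made, C6-C5 and C7-O4, and no pair of atoms loses its connection; the double bonds C6-C1, C8-C7 and C5-O4 each drop to a single bond. The step drawn here, read from left to right, is a hetero-Diels-Alder reaction of a diene with a heterodienophile. The diene `[CH2:6]=[CH:1]/[CH:8]=[CH:7]/C` is an open chain of five carbons, with C6 as its methylene end and C7 as its other reacting end, which carries the methyl group. Its C8-C7 double bond is drawn trans. The heterodienophile `[O:4]=[CH:5]C1CC1` is an aldehyde: its carbonyl carbon C5 carries a cyclopropyl group and one hydrogen, and its carbonyl oxygen is O4. The new C6-C5 bond joins the methylene end of the diene to the carbonyl carbon, and the new C7-O4 bond joins the methyl-bearing end of the diene to the carbonyl oxygen. C1-C8, drawn as the single bond between the two inner carbons of the diene, rises to a double bond. The product `C[C@H:7]1[CH:8]=[CH:1][CH2:6][C@H:5](C2CC2)[O:4]1` is a six-membered ring of five carbons and one oxygen, in which O4 is an ether oxygen. In this product, C7 and C5 are stereocentres, each drawn with a defined configuration. The class is one in which two molecules become one; both reaction energies are differences between the separate, relaxed molecules of the two sides, product side less reactant side; energies, geometries and harmonic frequencies alike come from B3LYP-D3(BJ)/def2-SVP, gas phase. This step has an electronic reaction energy of -22.2 kcal/mol; with zero-point energy it stands at -17.0 kcal/mol: a correction of +5.2 kcal/mol. Every vibration keeps some energy even at absolute zero, its zero-point energy; one molecule made from two has more vibrations than the two had together. Taking every class together, over 22,029 computed steps in which two molecules become one, none larger than 28 non-hydrogen atoms, the middle one of the corrections is +4.5 kcal/mol; four in five stay between +3.4 kcal/mol and +5.6 kcal/mol; for a step whose class is not counted, that gives: electronic reaction energy plus 4.5 kcal/mol, margin 1.1 kcal/mol. That margin comes from the classes counted, most of them cycloadditions, and holds less often outside them. +5.0 kcal/mol is the median correction of 648 counted steps of this one class; four in five of them lie from +3.4 kcal/mol to +5.7 kcal/mol; the step told here stands inside that range. With the class known, add 5.0 kcal/mol to a further step's electronic reaction energy to get the one with zero-point energy, with a margin of 1.6 kcal/mol, that range's farthest reach from its median; both margins are on the correction between the two kinds of energy, neither on the level's own error. For this step the count of molecules alone leads to -17.7 kcal/mol, the calculation to -17.0 kcal/mol: a gap of 0.7 kcal/mol, inside the count's margin of 1.1 kcal/mol. By the class's rule the estimate is -22.2 kcal/mol plus 5.0 kcal/mol, or -17.2 kcal/mol: a gap of 0.2 kcal/mol to the computed -17.0 kcal/mol, inside that rule's margin of 1.6 kcal/mol; here the class's rule comes nearer.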